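I start with the drawing: `COC(C[N+:5]([B-:6](F)(F)[CH2:1][CH:3]=[CH2:9])=[CH2:8])OC>>COC(C[N:5]([B:6](F)F)[CH2:8][CH2:9][CH:3]=[CH2:1])OC`. B6 is a boron with two fluorine atoms and a formal minus charge. It also carries the allyl group, attached through C1, and C1, C3 and C9 make up that group. N5 has a formal plus charge and is bonded to B6. N5 also carries C8, a methylene end joined to it by a double bond. Its third neighbour is a methylene group leading to a carbon with two methoxy groups. On the right C9 is bonded to C8, and C1 has parted from B6. So C9-C8 forms and C1-B6 breaks. C3-C1 rises to a double bond. C9-C3 drops to a single bond, and so does N5-C8. I name the step now. The step drawn here, read from left to right, is a transfer of the allyl group from boron to the imine carbon within the adduct of an allylborane with an imine, over a ring of six, giving an aminoborane. At the saddle point the reacting atoms form a ring of six atoms, a chair.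

Two questions stay open. How high is the barrier? How far does its number differ from level to level? The saddle point and the minima on both sides were optimised at B3LYP-D3(BJ)/def2-SVP, in gas phase. Every other level here is a single point on those geometries. Unless something else is named, barriers are counted from the reactant at its lowest located minimum and given in electronic energy, in the gas phase, at B3LYP-D3(BJ)/def2-SVP.

I begin with the level of the geometries. The calculation arrives at a 5.6 kcal/mol barrier above the reactant at its lowest located minimum, in electronic energy at B3LYP-D3(BJ)/def2-SVP in the gas phase. For the whole step it has a reaction energy of -23.2 kcal/mol between the reactant and the product, each at its lowest located minimum, in electronic energy at B3LYP-D3(BJ)/def2-SVP in the gas phase.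

Next I change the basis set. The calculation now arrives at a 5.1 kcal/mol barrier above the reactant at its lowest located minimum, in electronic energy at B3LYP-D3(BJ)/6-31G(d)//B3LYP-D3(BJ)/def2-SVP in the gas phase. Beside it stands a reaction energy of -24.1 kcal/mol between the reactant and the product, each at its lowest located minimum, in electronic energy at B3LYP-D3(BJ)/6-31G(d)//B3LYP-D3(BJ)/def2-SVP in the gas phase. I note the shift: with B3LYP-D3(BJ)/def2-SVP as the reference, B3LYP-D3(BJ)/6-31G(d)//B3LYP-D3(BJ)/def2-SVP moves the barrier, counted from the reactant at its lowest located minimum, by no more than 0.5 kcal/mol, in electronic energy in the gas phase: the two values count as about the same.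

Last, I keep that basis set and change the functional. The climb comes out as a 6.4 kcal/mol barrier above the reactant at its lowest located minimum, in electronic energy at M06-2X/6-31G(d)//B3LYP-D3(BJ)/def2-SVP in the gas phase. For the whole step there is a reaction energy of -25.4 kcal/mol between the reactant and the product, each at its lowest located minimum, in electronic energy at M06-2X/6-31G(d)//B3LYP-D3(BJ)/def2-SVP in the gas phase. I note this shift too: with B3LYP-D3(BJ)/def2-SVP as the reference, M06-2X/6-31G(d)//B3LYP-D3(BJ)/def2-SVP moves the barrier, counted from the reactant at its lowest located minimum, by no more than 0.8 kcal/mol, in electronic energy in the gas phase: the two values count as about the same.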